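The forecaster thought first of a hydrogen shift across three carbons. The drawn structures give the frame for that thought. In the reactant `N/[C:5](O)=[CH:7]/[CH:4]=O` the hydrogen H4 is bonded to the carbonyl carbon C4, the methine carbon C7 is the bridge, and C5 carries the amino group and the hydroxyl group. In the product `N[CH:5](O)[CH:7]=[C:4]=O` the same hydrogen stands on C5. The bond C4-H4 breaks and the bond C5-H4 forms. In the drawing C5-C7 drops to a single bond and C4-C7 rises to a double bond, which leaves C4 as the middle atom of a cumulated unit with its oxygen. The atoms C4, C7, C5 and H4 form the ring of four atoms through which the hydrogen has to pass.

The forecaster reasoned that a shift of this kind over a carbon framework would be orbitally disfavoured. It reasoned that the hydrogen would have to pass through a tight four-centre arrangement with partial bonds to both terminal carbons. The forecaster argued that the push of the two heteroatom groups through the double bond into the carbonyl group should stabilise the reactant, and that this conjugation would be lost in the product. The groups on C5 were expected to soften the climb somewhat, since the hydrogen could travel with partial hydride character, but the forecaster judged that the four-centre geometry would still set the height. The forecaster concluded that the product should be the higher-lying end of the step, so the saddle point was expected to lie on the product side. The breaking bond should then be noticeably stretched, and the forming bond was expected to be the shorter of the two.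

The geometry of the optimised saddle point comes before any energy. Starting from C4-H4 at 1.14 Å at the reactant end of the path, the breaking bond reaches C4-H4 at 1.49 Å at the transition state. On this distance, the forecast of 1.45 Å for C4-H4 was 0.04 Å too short, which counts as a hit. The forming bond appears as C5-H4 at 1.55 Å, on its way to C5-H4 at 1.12 Å at the product end of the path. The blind forecast of 1.36 Å for C5-H4 at the transition state was 0.19 Å too short.

How high does this four-membered arrangement lie? For the convention, energies are given in electronic energy at ωB97M-V/def2-TZVP//B3LYP-D3(BJ)/def2-SVP in the gas phase, unless something else is named, and a barrier is counted from the minimum at the reactant end of the path. The calculation finds a barrier of 56.6 kcal/mol in electronic energy above the minimum at the reactant end of the path at ωB97M-V/def2-TZVP//B3LYP-D3(BJ)/def2-SVP in the gas phase. The blind forecast of 72.0 kcal/mol for the barrier in electronic energy above the minimum at the reactant end of the path at ωB97M-V/def2-TZVP//B3LYP-D3(BJ)/def2-SVP in the gas phase was 15.4 kcal/mol too high.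

The remaining question is where on the path the saddle point stands. For what comes next, the bond orders are of Wiberg's kind, in the IAO basis and the charges are IAO charges, at B3LYP-D3(BJ)/def2-SVP. The two bonds to the migrating hydrogen show C4-H4 with a bond order of 0.40 at the transition state and C5-H4 with a bond order of 0.39. In terms of progress, on average the two forming and breaking bonds stand at 48% of their change in bond order. As to the position, the blind forecast that the transition state would be late does not hold: this is a central transition state.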